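We stand at the board with the bonds to make and to break, and they stand in this drawing: `c1cc[c:3]([O:5][C:7](c2ccco2)=[S:2])cc1>>c1cc[c:3]([S:2][C:7](c2ccco2)=[O:5])cc1`. C3 belongs to the phenyl ring, and it holds O5 on the left and S2 on the right. So C3-S2 forms and C3-O5 breaks. In the same step O5-C7 rises to a double bond and C7-S2 drops to a single bond. C7 keeps the furan ring throughout.

As drawn, from left to right, this step is a 1,3 shift of an aryl group from oxygen to sulfur in O-aryl thiono compounds.

Now the questions for the board. How high does the saddle point between these two ends lie? From which point do we count it? How far does the number move when we change the level on the same geometries, and how far when we surround the molecule with a continuum?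

One saddle point can carry several correct numbers, so we settle the terms before we write any down. Unless something else is named, an energy here is an electronic energy at ωB97M-V/def2-TZVP on geometries from B3LYP-D3(BJ)/def2-SVP in the gas phase and a barrier is counted from the reactant at its lowest located minimum.

For the saddle point between our two structures, the calculation gives a barrier of 43.6 kcal/mol above the reactant at its lowest located minimum, in electronic energy at ωB97M-V/def2-TZVP//B3LYP-D3(BJ)/def2-SVP in the gas phase. The minimum at the reactant end of the path is a starting point of its own, and from it we count a barrier of 43.5 kcal/mol above the minimum at the reactant end of the path, in electronic energy at ωB97M-V/def2-TZVP//B3LYP-D3(BJ)/def2-SVP in the gas phase.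

Now we hold the geometries still and change the level. The barrier in electronic energy above the reactant at its lowest located minimum in the gas phase, always with the saddle point and the minima on both sides as optimised at B3LYP-D3(BJ)/def2-SVP, comes to 41.9 kcal/mol at B3LYP-D3(BJ)/def2-SVP, 41.4 kcal/mol at B3LYP-D3(BJ)/6-31G(d), 42.9 kcal/mol at PBE0-D3(BJ)/def2-SVP, 40.9 kcal/mol at PBE0-D3(BJ)/def2-TZVP and 43.6 kcal/mol at ωB97M-V/def2-TZVP. Each of these can be set against the level of the geometry itself. Taking them one at a time, in electronic energy in the gas phase, the change from B3LYP-D3(BJ)/def2-SVP to B3LYP-D3(BJ)/6-31G(d)//B3LYP-D3(BJ)/def2-SVP moves the barrier, counted from the reactant at its lowest located minimum, by 0.5 kcal/mol: the two values count as about the same. Next, in electronic energy in the gas phase, the change from B3LYP-D3(BJ)/def2-SVP to PBE0-D3(BJ)/def2-SVP//B3LYP-D3(BJ)/def2-SVP moves the barrier, counted from the reactant at its lowest located minimum, by 1.0 kcal/mol: the two values count as about the same. And in electronic energy in the gas phase, the change from B3LYP-D3(BJ)/def2-SVP to PBE0-D3(BJ)/def2-TZVP//B3LYP-D3(BJ)/def2-SVP moves the barrier, counted from the reactant at its lowest located minimum, by 1.0 kcal/mol: the two values count as about the same.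

Last comes the surrounding medium: does a continuum move the saddle point against the reactant? Going from the gas phase to a conductor-like polarizable continuum model of acetonitrile at B3LYP-D3(BJ)/def2-SVP, in electronic energy, moves the barrier, counted from the reactant at its lowest located minimum, by 0.4 kcal/mol: the two values count as about the same. With the second model of that medium, going from the gas phase to the SMD (solvation model based on density) continuum model of acetonitrile at B3LYP-D3(BJ)/def2-SVP, in electronic energy, moves the barrier, counted from the reactant at its lowest located minimum, by 0.1 kcal/mol: the two values count as about the same. Turning to the other medium, going from the gas phase to a conductor-like polarizable continuum model of toluene at B3LYP-D3(BJ)/def2-SVP, in electronic energy, moves the barrier, counted from the reactant at its lowest located minimum, by 0.2 kcal/mol: the two values count as about the same. There, with the second model, going from the gas phase to the SMD (solvation model based on density) continuum model of toluene at B3LYP-D3(BJ)/def2-SVP, in electronic energy, moves the barrier, counted from the reactant at its lowest located minimum, by 0.1 kcal/mol: the two values count as about the same.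

Where does the step lead? The step ends with a reaction energy of -9.5 kcal/mol between the minima at the two ends of the path, in electronic energy at B3LYP-D3(BJ)/def2-SVP in the gas phase. The path closes on a reaction energy of -11.2 kcal/mol between the minima at the two ends of the path, in electronic energy at ωB97M-V/def2-TZVP//B3LYP-D3(BJ)/def2-SVP in the gas phase.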